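`CO[C@@:9]1(c2ccncc2)[CH:7]=[CH:3][C:8]1=O`

As drawn, a methoxy group and a pyridyl group sit on the same saturated ring carbon, C9, and that carbon has the carbonyl carbon C8 as one neighbour and the alkene carbon C7 as the other: `CO[C@@:9]1(c2ccncc2)[CH:7]=[CH:3][C:8]1=O>>CO/[C:9](c1ccncc1)=[CH:7]/[CH:3]=[C:8]=O`. As drawn, from left to right, this step is an electrocyclic ring opening of a cyclobutenone to a vinylketene. The reactant holds a four-membered carbocycle, and that ring carries one carbonyl group and one carbon-carbon double bond. Going round it, C9 is bonded to C8 and to C7, C7 is doubly bonded to C3, and C3 is singly bonded to C8. C8 bears the carbonyl oxygen and no hydrogen, while C7 and C3 each bear one hydrogen. The pyridyl group is joined to C9 through the ring carbon opposite its nitrogen, and the methoxy group is joined to C9 through its oxygen. These two groups and the ring bonds to C7 and C8 give C9 four different substituents, and it is drawn as a stereocentre of one configuration. The two structures are isomers, with one molecule on each side of the arrow. The C8-C9 bond breaks. The C3-C7 bond drops to a single bond, while C3-C8 and C7-C9 each rise to a double bond. The product is an open chain: C8 now bears double bonds to oxygen and to C3, and C9, no longer a stereocentre, bears the methoxy group, the pyridyl group and a double bond to C7. The geometries come from B3LYP-D3(BJ)/def2-SVP; the barriers, electronic energies in the gas phase, count from the minimum at the reactant end of the path. This step's barrier is 19.8 kcal/mol at B3LYP-D3(BJ)/def2-SVP and 18.7 kcal/mol at B3LYP-D3(BJ)/def2-TZVP: it moves by -1.1 kcal/mol. Of its class 95 steps are computed alike: for them that move has a median of -1.4 kcal/mol, and eight of ten lie between -1.9 kcal/mol and -1.1 kcal/mol: this step lies at the upper edge of that span. A next step of this class computed alike: its barrier at B3LYP-D3(BJ)/def2-SVP plus the class's median, give or take 0.5 kcal/mol, is what to expect at B3LYP-D3(BJ)/def2-TZVP: it held in eight of ten or more of these steps. For this step the sum is 18.4 kcal/mol and the barrier at B3LYP-D3(BJ)/def2-TZVP 18.7 kcal/mol: 0.3 kcal/mol apart, within the allowance; taken as it is, the barrier at B3LYP-D3(BJ)/def2-SVP misses that at B3LYP-D3(BJ)/def2-TZVP by 1.1 kcal/mol; this step is one of the 95 steps counted.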